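Look first at what sits around the reacting atoms in `CC(C)[C:4](C)([OH:3])[CH2:9]N`. You see a carbon, C4, that carries four groups: a methyl group, an isopropyl group, the hydroxyl group with O3 and H3, and the methylene carbon C9, which in turn bears an amino group. Now the partner, `[NH:6]=[CH2:7]`. It is tiny: a carbon-nitrogen double bond, C7-N6, with two hydrogens on C7 and one on N6. On the other side of the arrow you find `N[CH2:9][CH2:7][NH2:6]` and `CC(C)[C:4](C)=[O:3]`.

What has to happen to get there? Compare the labels. C9-C7 forms and N6-H3 forms, while C4-C9 breaks and O3-H3 breaks. C4-O3 rises to a double bond, and C7-N6 drops to a single bond. At the saddle point, C4, O3, H3, N6, C7 and C9 make up a ring of six atoms.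

That saddle point and the minima on both sides were optimised at B3LYP-D3(BJ)/def2-SVP. Each other level you meet here is a single-point calculation on those geometries. You can now ask two things. How far does the barrier differ from level to level? And what becomes of the reaction energy?

A convention comes before the energies: barriers are counted from the separated molecules; unless something else is named they are given in electronic energy, in the gas phase, at B3LYP-D3(BJ)/def2-SVP.

Take the shifts one at a time, and begin with the first. Set against B3LYP-D3(BJ)/def2-SVP, B3LYP/def2-SVP//B3LYP-D3(BJ)/def2-SVP raises the barrier, counted from the separated molecules, by 7.9 kcal/mol, both in electronic energy in the gas phase.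

And the next one? Set against B3LYP-D3(BJ)/def2-SVP, ωB97M-V/def2-TZVP//B3LYP-D3(BJ)/def2-SVP raises the barrier, counted from the separated molecules, by 13.6 kcal/mol, both in electronic energy in the gas phase.

And the barriers themselves? On the geometries optimised at B3LYP-D3(BJ)/def2-SVP, the saddle point's and those of the minima on both sides, the barrier in electronic energy above the separated molecules in the gas phase comes to 54.5 kcal/mol at B3LYP-D3(BJ)/def2-SVP, 62.4 kcal/mol at B3LYP/def2-SVP and 68.1 kcal/mol at ωB97M-V/def2-TZVP.

What about the energy between the two sides of the arrow? For the step as drawn, the calculation arrives at a reaction energy of -13.1 kcal/mol in electronic energy between the separate, relaxed molecules of the two sides at B3LYP-D3(BJ)/def2-SVP in the gas phase. Keep the same order of levels, and next comes a reaction energy of -16.2 kcal/mol in electronic energy between the separate, relaxed molecules of the two sides at B3LYP/def2-SVP//B3LYP-D3(BJ)/def2-SVP in the gas phase. The third entry for you to note is a reaction energy of -11.6 kcal/mol in electronic energy between the separate, relaxed molecules of the two sides at ωB97M-V/def2-TZVP//B3LYP-D3(BJ)/def2-SVP in the gas phase.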